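Let us begin with what the forecaster could see: the structures, the bonds that change, the level and the medium, and no number of the calculation. We write the step on the board: `Fc1ccccc1[C:6]#[N+:8][S-:9].CO[C:2]#[C:4]C>>CO[c:2]1[c:6](-c2ccccc2F)[n:8][s:9][c:4]1C`. As drawn, from left to right, this step is a 1,3-dipolar cycloaddition of a nitrile sulfide to an alkyne. Partner A is `Fc1ccccc1[C:6]#[N+:8][S-:9]`, which bears C6, N8 and S9, and partner B is `C[C:4]#[C:2]OC`, which bears C2 and C4. Reading the drawing, we see C2 carrying the methoxy group and C4 the methyl group, while C6 carries the fluorophenyl group. Two bonds form, C6-C2 and S9-C4. The product holds a five-membered ring.

Now we walk through the reasoning that the forecaster built on that drawing. The forecaster reasoned that the methoxy group pushed electron density onto C4. It expected C4 to be the nucleophilic end of the alkyne and C2 the electrophilic end. In partner A it expected C6 to be the electrophilic site and S9 the nucleophilic one. The forecaster judged that the pairing of C6 with C2 and S9 with C4 set electrophile against electrophile and nucleophile against nucleophile. The forecaster concluded that such a mismatch would give a barrier noticeably higher than that of the best orientation of these two partners. It expected the reactivity of the dipole to keep the barrier below anything prohibitive. The forecaster argued that carbon-carbon distances were intrinsically shorter than carbon-sulfur ones. It expected the sulfur-carbon contact to stay long and soft at the saddle point. The forecaster reasoned that a raised barrier on an energy-releasing ring closure should place the transition state centrally.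

We turn to the calculation. The path runs in one stage. We start with the carbon-carbon contact. The optimised saddle point has a C6-C2 distance of 2.29 Å at the transition state, and the forecast of 2.20 Å for C6-C2 was 0.09 Å too short, which counts as a hit. The sulfur end shows an S9-C4 distance of 2.79 Å. The forecast of 2.50 Å for S9-C4 was 0.29 Å too short. For scale, the path ends with a C6-C2 distance of 1.45 Å at the product end of the path and an S9-C4 distance of 1.73 Å.

Charges are IAO charges and bond orders are Wiberg bond orders in the IAO basis, at B3LYP-D3(BJ)/def2-SVP. How far have the two new bonds come in those terms? The saddle point carries C6-C2 with a bond order of 0.23 at the transition state and S9-C4 with a bond order of 0.21. In the old multiple bonds we find C6-N8 with a bond order of 2.15 and C2-C4 with a bond order of 2.45. The two forming bonds have made 18% of their change in bond order on average, and the blind forecast that the transition state would be central does not hold: the transition state is early. Comparing the two new bonds, at the transition state, C6-C2 and S9-C4 are about equally far along.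

Next come the energies, and we fix the convention on the board: the level is ωB97M-V/def2-TZVP//B3LYP-D3(BJ)/def2-SVP in the gas phase and the energies are given in electronic energy, unless something else is named; a barrier is counted from the complex of the two partners. We put the frontier orbitals up beside the structures. The gap from the HOMO of partner B to the LUMO of partner A at B3LYP-D3(BJ)/def2-SVP, 4.1 eV, is smaller than the gap from the HOMO of partner A to the LUMO of partner B at B3LYP-D3(BJ)/def2-SVP, 7.3 eV. On charge, partner A has given up 0.05 e of charge at the transition state, and partner B has taken up 0.05 e of charge at the transition state.

What does it cost to bend the partners into shape? The electronic distortion energy of partner A at B3LYP-D3(BJ)/def2-SVP in the gas phase, 13.7 kcal/mol, is larger than that of partner B, 11.6 kcal/mol. Against that cost stands an electronic interaction energy of -15.6 kcal/mol between the two distorted partners at the transition state at B3LYP-D3(BJ)/def2-SVP in the gas phase. For the step as a whole we note a reaction energy in electronic energy between the minima at the two ends of the path at ωB97M-V/def2-TZVP//B3LYP-D3(BJ)/def2-SVP in the gas phase that comes to -83.2 kcal/mol.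

That leaves the height of the barrier itself. The barrier in electronic energy above the complex of the two partners in the gas phase, always with the saddle point and the minima on both sides as optimised at B3LYP-D3(BJ)/def2-SVP, comes to 18.2 kcal/mol at B3LYP-D3(BJ)/def2-SVP, 18.3 kcal/mol at B3LYP/6-31G(d), 18.9 kcal/mol at B3LYP-D3(BJ)/def2-TZVP, 22.4 kcal/mol at ωB97X-D/6-311+G(d,p) and 20.1 kcal/mol at ωB97M-V/def2-TZVP. The blind forecast of 21.0 kcal/mol for the barrier in electronic energy above the complex of the two partners at ωB97M-V/def2-TZVP//B3LYP-D3(BJ)/def2-SVP in the gas phase was 0.9 kcal/mol too high, which counts as a hit.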